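`COC/[CH:7]=[CH:8]/[CH2:4][CH2:9]/[CH:5]=[CH:3]/C>>COC[C@H:7]([C@@H:3](C)[CH:5]=[CH2:9])[CH:8]=[CH2:4]`

`C/[CH:3]=[CH:5]/[CH2:9][CH2:4]/[CH:8]=[CH:7]/C(N)=O>>C[C@@H:3]([CH:5]=[CH2:9])[C@@H:7](C(N)=O)[CH:8]=[CH2:4]`

Read from left to right, both reactions drawn here are of one class: each is a Cope rearrangement.

The single change between the two structures is the group on C7: a methoxymethyl group in the methoxymethyl member, a carbamoyl group in the carbamoyl member. Each reactant is an open chain in which the carbons run in the sequence C7, C8, C4, C9, C5, C3. Double bonds join C8-C7 and C3-C5, and the two methylene carbons C4 and C9 stand between them. C3 carries a methyl group in both members. In both reactions C3-C7 forms and C9-C4 breaks. In the same step C3-C5 drops to a single bond and C8-C7 drops to a single bond, while C5-C9 rises to a double bond and C4-C8 rises to a double bond. The varied group stands directly on an atom that gains a bond: C7 is one end of the new bond C3-C7. The methoxymethyl group is joined to C7 through its methylene carbon, the carbamoyl group through its carbonyl carbon. Each product is again an open chain with two double bonds. In it, C7 bears the varied group and an ethenyl group made of C8 and C4, and C3 bears the methyl group and an ethenyl group made of C5 and C9.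

For either member a barrier is the height above the reactant at its lowest located minimum; no lower barrier is named where the two lie within 1.0 kcal/mol; the geometries come from the gas phase for both media; the numbers compared are electronic energies at B3LYP-D3(BJ)/def2-SVP. In the gas phase one finds a barrier of 34.7 kcal/mol for the methoxymethyl member and of 32.1 kcal/mol for the carbamoyl member: the carbamoyl member has the lower one, by 2.6 kcal/mol. In a conductor-like polarizable continuum model of acetonitrile the calculation gives 34.9 kcal/mol for the methoxymethyl member and 32.5 kcal/mol for the carbamoyl member; the carbamoyl member's is the lower by 2.4 kcal/mol. Going from the gas phase to the conductor-like model of acetonitrile, the barrier of the methoxymethyl member moves by +0.2 kcal/mol, that of the carbamoyl member by +0.4 kcal/mol; the gap between the two, counted as the carbamoyl member's barrier less the methoxymethyl member's, changes from -2.6 kcal/mol to -2.4 kcal/mol, by 0.2 kcal/mol. For the 249 pairs counted in this class, which 192 reactions make up, by size, the median move is 0.2 kcal/mol for a barrier and 0.3 kcal/mol for a gap, and eight gaps of ten move by 0.5 kcal/mol or less; where the gap is called in the gas phase, in 150 pairs, the order holds in the conductor-like model of acetonitrile in 144, turns in none and is too close to call in 6; this pair is one of those counted. As for a further pair of this class, the gap in the gas phase stands for the gap in the conductor-like model of acetonitrile, give or take 0.5 kcal/mol in eight cases of ten; a single barrier moves no further here than a gap: 0.2 kcal/mol in the median against 0.3 kcal/mol; the 0.5 kcal/mol comes from the spread of the gaps' moves and holds nothing of the error of the continuum model. The gap of this pair moves by 0.2 kcal/mol, which lies within the 0.5 kcal/mol of eight in ten; the carbamoyl member has the lower barrier in the gas phase and in the conductor-like model of acetonitrile alike: the order holds.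

How often such an estimate holds was counted on some computed cases of the class; for further cases it may hold less often.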